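`O=[C:9]1[C@H:7]2[CH:10]=[CH:1][C@@:11](C(F)(F)F)([O:4]1)[C:3](C(F)(F)F)=[CH:6]2>>O=[C:9]=[O:4].FC(F)(F)[c:11]1[cH:1][cH:10][cH:7][cH:6][c:3]1C(F)(F)F`

`CO[C@@:11]12[CH:1]=[CH:10][C@@H:7]([C:9](=O)[O:4]1)[CH:6]=[C:3]2C(F)(F)F>>CO[c:11]1[cH:1][cH:10][cH:7][cH:6][c:3]1C(F)(F)F.O=[C:9]=[O:4]`

The two reactions drawn here belong to one class: read from left to right, each is a retro-Diels-Alder loss of carbon dioxide from the bicyclic adduct of a 2-pyrone and an alkyne.

The single change between the two structures is the group on C11: the trifluoromethyl member carries a trifluoromethyl group there, the methoxy member a methoxy group. All other atoms and bonds of the two reactants are drawn alike. Each reactant is a bridged bicyclic lactone. Its carbocycle runs from C11 through C1, C10, C7, C6 and C3 back to C11, with double bonds at C10-C1 and C6-C3. The bridgehead C7 bears a hydrogen, and the bridgehead C11 bears the varied group. A lactone bridge spans these two bridgeheads: C7 is bonded to the carbonyl carbon C9, C9 to the ring oxygen O4, and O4 to C11. C3, a neighbour of C11, bears a trifluoromethyl group in both members. In both reactions two bonds break, C7-C9 and C11-O4, and no new bond forms between separate atoms. The varied group sits directly on a reacting atom. C11 is one end of the breaking bond C11-O4. C9 and O4 leave with the carbonyl oxygen as carbon dioxide, and the carbocycle remains as a benzene ring. The trifluoromethyl member gives a benzene with trifluoromethyl groups on the adjacent atoms C11 and C3; the methoxy member gives a benzene with the methoxy group on C11 and the trifluoromethyl group on C3.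

Every barrier below is an electronic energy at B3LYP-D3(BJ)/def2-SVP; at 1.0 kcal/mol or less a gap counts as too close to call; the energies in both media rest on the geometries optimised in the gas phase; the zero of both barriers is the reactant at its lowest located minimum. In the gas phase the barrier is 15.8 kcal/mol for the trifluoromethyl member and 7.0 kcal/mol for the methoxy member; the gap is 8.8 kcal/mol, and the lower barrier is the methoxy member's. For the trifluoromethyl member the barrier in a conductor-like polarizable continuum model of toluene is 15.5 kcal/mol, for the methoxy member it is 5.8 kcal/mol; the gap is 9.7 kcal/mol, and the lower barrier is the methoxy member's. The trifluoromethyl member's barrier moves by -0.3 kcal/mol from the gas phase to the conductor-like model of toluene, the methoxy member's by -1.2 kcal/mol; the methoxy member's barrier less the trifluoromethyl member's makes a gap of -8.8 kcal/mol before the change and of -9.7 kcal/mol after, a move of 0.9 kcal/mol. Across 329 counted pairs of 247 reactions in this class, a single barrier moves by a median of 0.5 kcal/mol, the gap of a pair by a median of 0.2 kcal/mol, signs left aside; eight of ten gaps stay within 0.4 kcal/mol; where the gap is called in the gas phase, in 129 pairs, the order holds in the conductor-like model of toluene in 115, turns in none and is too close to call in 14; this pair is among those counted. Where a further pair of the class comes in, the gap in the conductor-like model of toluene is estimated as the gap in the gas phase, plus or minus 0.4 kcal/mol in eight cases of ten; a barrier by itself moves by 0.5 kcal/mol in the median, at least twice as far as a gap (0.2 kcal/mol); what is counted is what the change of medium does to a pair's gap, not the error of the continuum model. This pair's own move of the gap, 0.9 kcal/mol, lies beyond the 0.4 kcal/mol that covers eight cases of ten; the methoxy member has the lower barrier in the gas phase and in the conductor-like model of toluene alike: the order holds.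

How often such an estimate holds was counted on some computed cases of the class; for further cases it may hold less often.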